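Let us start with what hangs on each end of this chain: `C[O:6][C:8](=[CH2:9])[C:1](=[OH+])/[CH:2]=[CH:5]/Cl>>C[O:6][C+:8]1[CH2:9][C@@H:5](Cl)[CH:2]=[C:1]1O`. C9 is a methylene end bonded to C8, and C8 carries the methoxy group through O6. C8 is bonded to C1, whose oxygen bears a hydrogen and the positive charge. C1 is bonded to C2, and C2 is double-bonded to C5, which carries a chlorine. On the right of the arrow, the product holds a five-membered ring. C9-C5 is the new bond that closes it. In the same step, C2-C5 drops to a single bond, C9-C8 drops to a single bond, and C1-C2 rises to a double bond. The formal positive charge now stands on C8, and C1 bears a hydroxyl group.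

The step drawn here, read from left to right, is a Nazarov cyclisation.

How high is the saddle point on the way to this ring? And what happens to that figure when we change what we mean by the barrier? We need a convention before we answer: the level is ωB97M-V/def2-TZVP//B3LYP-D3(BJ)/def2-SVP in the gas phase and the energies are given in electronic energy, unless something else is named; a barrier is counted from the reactant at its lowest located minimum. Our reference figure for the closure is a barrier of 22.0 kcal/mol in electronic energy above the reactant at its lowest located minimum at ωB97M-V/def2-TZVP//B3LYP-D3(BJ)/def2-SVP in the gas phase.

Now we walk through the kinds of energy. With the zero-point energy included, we have a barrier of 21.3 kcal/mol in electronic energy with zero-point energy above the reactant at its lowest located minimum at ωB97M-V/def2-TZVP//B3LYP-D3(BJ)/def2-SVP in the gas phase. The enthalpy of activation is the difference in enthalpy between the saddle point and the reactant, with zero-point and thermal energy counted at both. The calculation places it as a barrier of 20.8 kcal/mol in enthalpy above the reactant at its lowest located minimum at ωB97M-V/def2-TZVP//B3LYP-D3(BJ)/def2-SVP in the gas phase. For comparison, going from electronic energy to enthalpy at B3LYP-D3(BJ)/def2-SVP in the gas phase lowers the barrier, counted from the reactant at its lowest located minimum, by 1.2 kcal/mol. Free energy comes next, as a barrier of 22.3 kcal/mol in free energy (harmonic, 1 atm) above the reactant at its lowest located minimum at ωB97M-V/def2-TZVP//B3LYP-D3(BJ)/def2-SVP in the gas phase. Treating the low modes after Grimme, we write a barrier of 22.0 kcal/mol in free energy (low modes after Grimme, 1 atm) above the reactant at its lowest located minimum at ωB97M-V/def2-TZVP//B3LYP-D3(BJ)/def2-SVP in the gas phase. Then we change the standard state. The harmonic treatment now gives a barrier of 22.3 kcal/mol in free energy (harmonic, 1 M) above the reactant at its lowest located minimum at ωB97M-V/def2-TZVP//B3LYP-D3(BJ)/def2-SVP in the gas phase. With the Grimme treatment, we arrive at a barrier of 22.0 kcal/mol in free energy (low modes after Grimme, 1 M) above the reactant at its lowest located minimum at ωB97M-V/def2-TZVP//B3LYP-D3(BJ)/def2-SVP in the gas phase.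

We keep the geometries and turn to other levels. On the geometries optimised at B3LYP-D3(BJ)/def2-SVP, the saddle point's and those of the minima on both sides, the barrier in electronic energy above the reactant at its lowest located minimum in the gas phase comes to 22.8 kcal/mol at B3LYP-D3(BJ)/def2-SVP, 23.2 kcal/mol at B3LYP/6-31G(d), 22.7 kcal/mol at M06-2X/6-311+G(d,p), 23.0 kcal/mol at M06-2X/def2-TZVP and 22.0 kcal/mol at ωB97M-V/def2-TZVP. Let us take the shifts one at a time. First, set against B3LYP-D3(BJ)/def2-SVP, B3LYP/6-31G(d)//B3LYP-D3(BJ)/def2-SVP moves the barrier, counted from the reactant at its lowest located minimum, by 0.4 kcal/mol, which counts as about the same, both in electronic energy in the gas phase. Next, set against B3LYP-D3(BJ)/def2-SVP, M06-2X/6-311+G(d,p)//B3LYP-D3(BJ)/def2-SVP moves the barrier, counted from the reactant at its lowest located minimum, by 0.1 kcal/mol, which counts as about the same, both in electronic energy in the gas phase. Then, set against B3LYP-D3(BJ)/def2-SVP, M06-2X/def2-TZVP//B3LYP-D3(BJ)/def2-SVP moves the barrier, counted from the reactant at its lowest located minimum, by 0.2 kcal/mol, which counts as about the same, both in electronic energy in the gas phase.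

Last, we surround the molecule with a continuum. Going from the gas phase to a conductor-like polarizable continuum model of toluene at B3LYP-D3(BJ)/def2-SVP, in electronic energy, lowers the barrier, counted from the reactant at its lowest located minimum, by 2.3 kcal/mol. Beside that, going from the gas phase to the SMD (solvation model based on density) continuum model of toluene at B3LYP-D3(BJ)/def2-SVP, in electronic energy, lowers the barrier, counted from the reactant at its lowest located minimum, by 2.3 kcal/mol. We turn to the second medium. Here, going from the gas phase to a conductor-like polarizable continuum model of acetonitrile at B3LYP-D3(BJ)/def2-SVP, in electronic energy, lowers the barrier, counted from the reactant at its lowest located minimum, by 4.1 kcal/mol. Finally, going from the gas phase to the SMD (solvation model based on density) continuum model of acetonitrile at B3LYP-D3(BJ)/def2-SVP, in electronic energy, lowers the barrier, counted from the reactant at its lowest located minimum, by 4.7 kcal/mol.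

Where does the step lead? The closure has a reaction energy in electronic energy between the minima at the two ends of the path at ωB97M-V/def2-TZVP//B3LYP-D3(BJ)/def2-SVP in the gas phase that comes to -27.8 kcal/mol. It also has a reaction energy in electronic energy between the minima at the two ends of the path at B3LYP-D3(BJ)/def2-SVP in the gas phase that comes to -23.7 kcal/mol.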